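The case is a single step, `CCOC[CH2:8][C:1](=O)[CH:4]=[N+:5]=[N-:3]>>CCOC[CH2:8][CH:4]=[C:1]=O.[N:5]#[N:3]`. In the reactant, C1 carries the carbonyl oxygen and stands between two carbons. One is C8, a methylene group of the open chain, and the ethoxy group stands on the carbon next to it, outside the set of reacting atoms. The other is C4, which bears one hydrogen and the diazo unit, with the formal positive charge on N5 and the formal negative charge on N3. On the right of the arrow, C8 is joined to C4, C1 keeps its oxygen in the ketene `CCOC[CH2:8][CH:4]=[C:1]=O`, and N5 and N3 have departed as `[N:5]#[N:3]`. So C8-C4 forms, C8-C1 breaks and C4-N5 breaks, while C1-C4 rises to a double bond and N5-N3 to a triple bond. The chain on C8 has moved from C1 to C4.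

The step drawn here, read from left to right, is a Wolff rearrangement.

The saddle point of this step and the minima on both sides were optimised at B3LYP-D3(BJ)/def2-SVP in gas phase. Every other level here is a single point on those structures. What does each of these levels do to the barrier of this one saddle point? How high does the barrier stand at each of them? And what becomes of the reaction energy?

Barriers are counted from the reactant at its lowest located minimum; unless something else is named they are given in electronic energy, in the gas phase, at B3LYP-D3(BJ)/def2-SVP.

The first single point keeps the basis set of the optimisation and replaces its functional. In electronic energy in the gas phase, the change from B3LYP-D3(BJ)/def2-SVP to PBE0-D3(BJ)/def2-SVP//B3LYP-D3(BJ)/def2-SVP raises the barrier, counted from the reactant at its lowest located minimum, by 4.9 kcal/mol. The second keeps the functional of the first and replaces the basis set. In electronic energy in the gas phase, the change from B3LYP-D3(BJ)/def2-SVP to PBE0-D3(BJ)/def2-TZVP//B3LYP-D3(BJ)/def2-SVP moves the barrier, counted from the reactant at its lowest located minimum, by 1.0 kcal/mol, which counts as about the same. The third keeps that basis set and brings in another functional. In electronic energy in the gas phase, the change from B3LYP-D3(BJ)/def2-SVP to ωB97M-V/def2-TZVP//B3LYP-D3(BJ)/def2-SVP lowers the barrier, counted from the reactant at its lowest located minimum, by 11.3 kcal/mol.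

Now the barriers themselves, taken in the same order of levels. On the geometries optimised at B3LYP-D3(BJ)/def2-SVP, the saddle point's and those of the minima on both sides, the barrier in electronic energy above the reactant at its lowest located minimum in the gas phase comes to 44.3 kcal/mol at B3LYP-D3(BJ)/def2-SVP, 49.2 kcal/mol at PBE0-D3(BJ)/def2-SVP, 43.3 kcal/mol at PBE0-D3(BJ)/def2-TZVP and 32.9 kcal/mol at ωB97M-V/def2-TZVP.

The two sides of the reaction remain: the reactant on the left, the ketene and dinitrogen on the right. The step comes with a -22.1 kcal/mol reaction energy in electronic energy between the separate, relaxed molecules of the two sides at B3LYP-D3(BJ)/def2-SVP in the gas phase. Beside that stands a -18.9 kcal/mol reaction energy in electronic energy between the separate, relaxed molecules of the two sides at PBE0-D3(BJ)/def2-SVP//B3LYP-D3(BJ)/def2-SVP in the gas phase. Then comes a -23.0 kcal/mol reaction energy in electronic energy between the separate, relaxed molecules of the two sides at PBE0-D3(BJ)/def2-TZVP//B3LYP-D3(BJ)/def2-SVP in the gas phase. The series ends with a -33.1 kcal/mol reaction energy in electronic energy between the separate, relaxed molecules of the two sides at ωB97M-V/def2-TZVP//B3LYP-D3(BJ)/def2-SVP in the gas phase.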